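Problem. Acrylamide and one molecule of water are taken to a single product: `C=[CH:9][C:3](N)=[O:7].[OH2:1]>>C=[C:9]([OH:1])[CH:3](N)[OH:7]`. How high is the barrier, and where between the two sides does the transition state stand?

The RGD1 data set gives the saddle point and the energies: electronic energies at B3LYP-D3/TZVP in the gas phase, each side as the set optimised it, each molecule on its own. Ours, on the set's geometries, are the bond orders (Wiberg, IAO basis) and the IAO charges, at B3LYP-D3(BJ)/def2-SVP. The set assigned the saddle point to this reaction with a trained classifier, and it reports no path followed from it at a DFT level.

Solution. What has to be known at the start is which bonds change, and the drawn structures tell that. Three bonds form, namely C9-O1, O7-H1 and C3-H9. Two bonds break, namely C9-H9 and O1-H1. The carbonyl bond C3-O7 drops to a single bond. The reacting atoms form a ring of six atoms at the transition state.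

What would a solver with the structures alone say? The forecaster reasoned that a hydrogen shifting between neighbouring carbons needs a poorly stabilised bridging arrangement. It reasoned that a strong carbon-hydrogen bond and an oxygen-hydrogen bond must both give way against only weak partial bonds, so it expected a very high barrier. The forecaster pictured H9 roughly equidistant from the two carbons, and it expected the new carbon-oxygen bond to be long and only partly made.

How high is the climb? The saddle point has a barrier of 92.5 kcal/mol above the separate reactants. The blind forecast of 75.0 kcal/mol for the barrier came out 17.5 kcal/mol too low. The balance between the two sides is a reaction energy of 13.1 kcal/mol, and the way back has a 79.3 kcal/mol reverse barrier above the product.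

Where is H9? The optimised saddle point shows C9-H9 at 1.74 Å at the transition state and C3-H9 at 1.19 Å. On the breaking bond: the forecast of 1.35 Å for C9-H9 came out 0.39 Å too short. In shares of change, C9-H9 has made 78% of its change in bond order, and C3-H9 has made 69% of its change in bond order.

And what of the water? Its oxygen stands with C9-O1 at 2.21 Å. The forecast of 1.90 Å for C9-O1 came out 0.31 Å too short. As for its own hydrogen, O1-H1 has made 20% of its change in bond order, and O7-H1 has made 18% of its change in bond order. At the transition state, C9-H9 is further along than C9-O1.

What does this make of the whole? On average the several forming and breaking bonds stand at 41% of their change in bond order at the transition state.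

The answer: a barrier of 92.5 kcal/mol above the separate reactants at B3LYP-D3/TZVP; a central transition state.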